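A: The step as drawn is `O=[S:3]1(=O)[CH2:2][C:4](c2cccnc2)=[C:7](C(F)(F)F)[CH2:5]1>>O=[S:3]=O.FC(F)(F)[C:7]([C:4](c1cccnc1)=[CH2:2])=[CH2:5]`. In the five-membered ring on the left, S3 bears two oxygens and is bonded to C2 and C5, both methylene carbons. C4 is bonded to C2 and bears a pyridyl ring. C7 is bonded to C5 and bears a trifluoromethyl group. C4 and C7 share the ring double bond.

B: And what happens to it?

A: The step drawn here, read from left to right, is a cheletropic loss of sulfur dioxide from a 3-sulfolene to a diene. C2-S3 and C5-S3 break. C2-C4 rises to a double bond, C7-C5 rises to a double bond, and C4-C7 drops to a single bond.

B: What could one foresee from the structures?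

A: The forecaster reasoned that neither group would engage the breaking bonds directly. It reasoned that the pyridyl ring would lend conjugation to the new double bond. The forecaster thought the two groups could splay apart in the diene, which should help the forward direction. The forecaster expected a barrier close to that of the unsubstituted ring, trimmed by those two effects.

B: And the energy of the whole change?

A: The forecaster reasoned that trading two carbon-sulfur bonds for one extra carbon-carbon pi bond would cost energy. It expected conjugation of the diene with the pyridyl ring to temper that cost.

B: Then to the numbers. What is the convention?

A: Barriers are counted from the reactant at its lowest located minimum; unless something else is named they are given in electronic energy, in the gas phase, at ωB97M-V/def2-TZVP//B3LYP-D3(BJ)/def2-SVP. The calculation finds a barrier in electronic energy above the reactant at its lowest located minimum at ωB97M-V/def2-TZVP//B3LYP-D3(BJ)/def2-SVP in the gas phase that comes to 34.3 kcal/mol. The blind forecast of 34.0 kcal/mol for the barrier in electronic energy above the reactant at its lowest located minimum at ωB97M-V/def2-TZVP//B3LYP-D3(BJ)/def2-SVP in the gas phase lies 0.3 kcal/mol under the calculated value and counts as a hit.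

B: Go through the other kinds of energy.

A: Zero-point energy brings us to a barrier in electronic energy with zero-point energy above the reactant at its lowest located minimum at ωB97M-V/def2-TZVP//B3LYP-D3(BJ)/def2-SVP in the gas phase that comes to 32.3 kcal/mol. Enthalpy shows a barrier in enthalpy above the reactant at its lowest located minimum at ωB97M-V/def2-TZVP//B3LYP-D3(BJ)/def2-SVP in the gas phase that comes to 32.6 kcal/mol. The harmonic treatment of free energy gives a barrier in free energy (harmonic, 1 atm) above the reactant at its lowest located minimum at ωB97M-V/def2-TZVP//B3LYP-D3(BJ)/def2-SVP in the gas phase that comes to 31.6 kcal/mol.

B: What does the treatment of low modes do?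

A: After Grimme, each vibration's entropy lies between that of a harmonic oscillator and that of a free rotor, the softer vibration sitting closer to the rotor, while zero-point energy and enthalpy stay harmonic. That treatment yields a barrier in free energy (low modes after Grimme, 1 atm) above the reactant at its lowest located minimum at ωB97M-V/def2-TZVP//B3LYP-D3(BJ)/def2-SVP in the gas phase that comes to 31.9 kcal/mol.

B: And the standard state?

A: The harmonic entry for the other standard state is a barrier in free energy (harmonic, 1 M) above the reactant at its lowest located minimum at ωB97M-V/def2-TZVP//B3LYP-D3(BJ)/def2-SVP in the gas phase that comes to 31.6 kcal/mol.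

B: Now the same geometries at other levels.

A: With the saddle point and the minima on both sides kept as optimised at B3LYP-D3(BJ)/def2-SVP, the barrier in electronic energy above the reactant at its lowest located minimum in the gas phase comes to 20.1 kcal/mol at B3LYP-D3(BJ)/def2-SVP, 30.3 kcal/mol at ωB97X-D/6-311+G(d,p), 35.3 kcal/mol at ωB97X-D/def2-TZVP and 34.3 kcal/mol at ωB97M-V/def2-TZVP.

B: And a continuum solvent?

A: Going from the gas phase to the SMD (solvation model based on density) continuum model of acetonitrile at B3LYP-D3(BJ)/def2-SVP, in electronic energy, raises the barrier, counted from the reactant at its lowest located minimum, by 2.2 kcal/mol.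

B: Where does the step lead?

A: The path ends at a reaction energy in electronic energy between the minima at the two ends of the path at ωB97M-V/def2-TZVP//B3LYP-D3(BJ)/def2-SVP in the gas phase that comes to 12.0 kcal/mol.

B: And with the products apart?

A: The two sides show a reaction energy in electronic energy between the separate, relaxed molecules of the two sides at ωB97M-V/def2-TZVP//B3LYP-D3(BJ)/def2-SVP in the gas phase that comes to 16.1 kcal/mol. The blind forecast of 17.0 kcal/mol for the reaction energy in electronic energy between the separate, relaxed molecules of the two sides at ωB97M-V/def2-TZVP//B3LYP-D3(BJ)/def2-SVP in the gas phase lies 0.9 kcal/mol over the calculated value and counts as a hit.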